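What barrier does the step below have at each level of theory, and how far does each number lie from the one at the level on which the geometry was found?

Two bonds have to break in `O=[c:6]1[o:1][c:4](-c2ccco2)[n:5][n:8]1C1CC1>>O=[C:6]=[O:1].c1coc([C:4]#[N+:5][N-:8]C2CC2)c1`, C4-O1 and N8-C6, and no new bond between separate atoms has to be made. The ring as drawn on the left has five atoms: O1, C4, N5, N8 and C6. C6 carries the exocyclic oxygen, C4 carries a furan ring and N8 carries a cyclopropyl group. On the right, C6 has left with O1 and the exocyclic oxygen as carbon dioxide, and C6-O1 rises to a double bond. The atoms C4, N5 and N8 remain as an open chain, with C4-N5 drawn as a triple bond, a positive formal charge on N5 and a negative formal charge on N8. As drawn, from left to right, this step is a loss of carbon dioxide from a 1,3,4-oxadiazol-2(3H)-one to a nitrile imine.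

The saddle point and the minima on both sides were optimised at B3LYP-D3(BJ)/def2-SVP, and each other level is a single point on those structures. How high does the saddle point stand at each level? What energy separates the two sides of the step? How far does each single point lie from the geometry's own level?

Throughout, energies are given in electronic energy at B3LYP-D3(BJ)/def2-SVP in the gas phase and a barrier is counted from the reactant at its lowest located minimum, unless something else is named. For the saddle point, the calculation starts from a barrier that comes to 51.5 kcal/mol above the reactant at its lowest located minimum, in electronic energy at B3LYP-D3(BJ)/def2-SVP in the gas phase. The single points begin with a barrier that comes to 61.4 kcal/mol above the reactant at its lowest located minimum, in electronic energy at M06-2X/6-31G(d)//B3LYP-D3(BJ)/def2-SVP in the gas phase. Next comes a barrier that comes to 58.4 kcal/mol above the reactant at its lowest located minimum, in electronic energy at ωB97M-V/def2-TZVP//B3LYP-D3(BJ)/def2-SVP in the gas phase. The remaining single point gives a barrier that comes to 55.2 kcal/mol above the reactant at its lowest located minimum, in electronic energy at ωB97X-D/6-311+G(d,p)//B3LYP-D3(BJ)/def2-SVP in the gas phase.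

Now the two sides of the step. Carbon dioxide and the nitrile imine stand against the ring with a reaction energy that comes to 43.7 kcal/mol between the separate, relaxed molecules of the two sides, in electronic energy at B3LYP-D3(BJ)/def2-SVP in the gas phase. The first single point has a reaction energy that comes to 52.3 kcal/mol between the separate, relaxed molecules of the two sides, in electronic energy at M06-2X/6-31G(d)//B3LYP-D3(BJ)/def2-SVP in the gas phase. Next comes a reaction energy that comes to 47.7 kcal/mol between the separate, relaxed molecules of the two sides, in electronic energy at ωB97M-V/def2-TZVP//B3LYP-D3(BJ)/def2-SVP in the gas phase. The remaining single point has a reaction energy that comes to 43.7 kcal/mol between the separate, relaxed molecules of the two sides, in electronic energy at ωB97X-D/6-311+G(d,p)//B3LYP-D3(BJ)/def2-SVP in the gas phase.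

That leaves the shifts of the barrier, taken in the same order. For the first single point, set against B3LYP-D3(BJ)/def2-SVP, M06-2X/6-31G(d)//B3LYP-D3(BJ)/def2-SVP raises the barrier, counted from the reactant at its lowest located minimum, by 9.9 kcal/mol; both barriers are in electronic energy in the gas phase. For the second, set against B3LYP-D3(BJ)/def2-SVP, ωB97M-V/def2-TZVP//B3LYP-D3(BJ)/def2-SVP raises the barrier, counted from the reactant at its lowest located minimum, by 6.9 kcal/mol; both barriers are in electronic energy in the gas phase. For the third, set against B3LYP-D3(BJ)/def2-SVP, ωB97X-D/6-311+G(d,p)//B3LYP-D3(BJ)/def2-SVP raises the barrier, counted from the reactant at its lowest located minimum, by 3.7 kcal/mol; both barriers are in electronic energy in the gas phase.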